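The forecaster looked at `[N-:4]=[N+:1]=[O:2].c1cc([C:3]#[CH:8])ccn1>>c1cc(-[c:3]2[n:4][n:1][o:2][cH:8]2)ccn1`. It thought the linear chain of three atoms would be reluctant to leave that form.

The step drawn here, read from left to right, is a 1,3-dipolar cycloaddition of nitrous oxide to an alkyne. Partner A is `[N-:4]=[N+:1]=[O:2]`, which bears N1, O2 and N4, and partner B is `[CH:8]#[C:3]c1ccncc1`, which bears C3 and C8.

I read the drawing. N4 and O2 are the two ends of the chain, with N1 between them. C3 and C8 are the two carbons of the triple bond. C3 carries the pyridine ring and C8 carries the hydrogen. N4 has to reach C3 and O2 has to reach C8. So N4-C3 forms and O2-C8 forms. The drawn product has a ring of five atoms.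

Back to the forecast. The forecaster reasoned that the alkyne would have to give up a strong pi bond. It expected the barrier to come from that loss and from the reluctance of the chain. It expected the pyridine ring on C3 to lower the alkyne orbitals somewhat and to help N4 engage. It judged that nitrogen on the substituted carbon and oxygen on the terminal carbon would not be the easiest pairing. That should keep the barrier from dropping much.

Then the two new bonds. The forecaster expected them to be unequal. It took N4 with its lone pair for the nucleophilic end, probably mistakenly, as in nitrous oxide that end is usually the oxygen, and so it expected N4-C3 to be the shorter one. On that premise, O2 should be a weak nucleophile, so O2-C8 should be the longer one. The forecaster reasoned that the step would be only moderately exothermic. It concluded that the transition state should lie near the middle of the path, with both ends partly bonded.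

Now I turn to the calculation. The path runs in one stage. The saddle point carries a single imaginary frequency of 492i cm-1.

Next I need the height. Energies are given in enthalpy at PBE0-D3(BJ)/def2-TZVP//B3LYP-D3(BJ)/def2-SVP in the gas phase, unless something else is named, and a barrier is counted from the separated molecules. I begin with a 24.6 kcal/mol barrier in electronic energy above the separated molecules at B3LYP-D3(BJ)/def2-SVP in the gas phase. The figure I will work with is a 27.6 kcal/mol barrier in enthalpy above the separated molecules at PBE0-D3(BJ)/def2-TZVP//B3LYP-D3(BJ)/def2-SVP in the gas phase. The blind forecast of 28.0 kcal/mol for the barrier in enthalpy above the separated molecules at PBE0-D3(BJ)/def2-TZVP//B3LYP-D3(BJ)/def2-SVP in the gas phase came out 0.4 kcal/mol too high, which counts as a hit.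

What do the two partners pay at the saddle point? The electronic distortion energy of partner B at B3LYP-D3(BJ)/def2-SVP in the gas phase, 10.9 kcal/mol, is smaller than that of partner A, 29.3 kcal/mol. Against those costs stands an electronic interaction energy of -15.5 kcal/mol between the two distorted partners at the transition state at B3LYP-D3(BJ)/def2-SVP in the gas phase. On the orbitals, the gap from the HOMO of partner B to the LUMO of partner A at B3LYP-D3(BJ)/def2-SVP, 6.7 eV, is smaller than the gap from the HOMO of partner A to the LUMO of partner B at B3LYP-D3(BJ)/def2-SVP, 7.7 eV. Over the whole step I write down a reaction energy in enthalpy between the separate, relaxed molecules of the two sides at PBE0-D3(BJ)/def2-TZVP//B3LYP-D3(BJ)/def2-SVP in the gas phase that comes to -44.8 kcal/mol.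

Now the two new bonds at the saddle point. The optimised structure has N4-C3 measuring 2.08 Å at the transition state. The forecast of 2.20 Å for N4-C3 came out 0.12 Å too long, which counts as a hit. For the oxygen end I read O2-C8 measuring 2.09 Å. The forecast of 2.40 Å for O2-C8 came out 0.31 Å too long. The finished ring has O2-C8 measuring 1.33 Å at the product end of the path and N4-C3 measuring 1.38 Å.

I want to know how far each bond has come. Charges are IAO charges and bond orders are Wiberg bond orders in the IAO basis, at B3LYP-D3(BJ)/def2-SVP. The bond order of O2-C8 at the transition state, 0.31, and that of N4-C3, 0.35, are about the same. O2-C8 has made 25% of its change in bond order at the transition state, and N4-C3 has made 29% of its change in bond order. The two forming bonds have made 27% of their change in bond order on average.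

Where does that leave the saddle point on the path? The blind forecast that the transition state would be central does not hold: the saddle point is early.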